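In `COC(=O)[C@H:6]1[CH:1]=[CH:9][CH:8]=[CH:7]1>>COC(=O)[C:6]1=[CH:1][CH:9]=[CH:8][CH2:7]1`, the bond to be made is H6-C7 and the bond to be broken is H6-C6. As drawn, from left to right, this step is a [1,5]-sigmatropic hydrogen shift.

What is the reactant? It is a ring of five carbon atoms carrying one methyl ester group. The ring holds two double bonds, one between C1 and C9 and one between C8 and C7, and a single bond joins C9 to C8. The fifth ring atom, C6, is joined to C1 and to C7 by single bonds.

What sits at the atoms that react? C6 bears H6 and the ester group, attached through its carbonyl carbon. That gives C6 four partners: H6, the ester group, C1 and C7. The reactant is drawn with a stereo mark at this centre, but only the labels tell C1 from C7, so C6 is not a stereocentre. C7 bears one hydrogen of its own. C6 and C7 are direct neighbours in the ring, so H6 passes from one ring atom to the atom next to it.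

Which other bonds change? C6-C1 rises to a double bond, and C9-C8 rises to a double bond. C1-C9 drops to a single bond, and C8-C7 drops to a single bond. C1, C9 and C8 each keep their one hydrogen, and no bond of the ester group changes as drawn.

What is new in the product? The ring of five carbons remains, and its two double bonds now lie between C6 and C1 and between C9 and C8. C6 holds the ester group on a doubly bonded ring carbon and has lost its hydrogen. C7 is now a methylene carbon, bearing the former H6 and its own hydrogen.

Both barriers are electronic energies in the gas phase, counted from the reactant at its lowest located minimum, on geometries from B3LYP-D3(BJ)/def2-SVP. +0.6 kcal/mol: by so much this step's barrier moves from B3LYP/def2-SVP, 20.6 kcal/mol, to B3LYP-D3(BJ)/def2-SVP, 21.2 kcal/mol. Among the 502 steps of its class computed alike the median move is -1.2 kcal/mol; between -2.9 kcal/mol and +0.6 kcal/mol lie eight of ten: this step lies at the upper edge of that span. A next step of this class computed alike: its barrier at B3LYP/def2-SVP plus the class's median, give or take 1.8 kcal/mol, is what to expect at B3LYP-D3(BJ)/def2-SVP: it held in eight of ten or more of these steps. Held against this step: the sum, 19.4 kcal/mol, lies 1.8 kcal/mol from the barrier at B3LYP-D3(BJ)/def2-SVP, 21.2 kcal/mol: inside the allowance.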